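In `CO[C:7]1=[CH:4]C[CH:6]=[CH:2]1.COC(=O)C[CH:5]=[O:1]>>COC(=O)C[C@@H:5]1[C@H:6]2C[C@H:4]([C:7](OC)=[CH:2]2)[O:1]1` two bonds have to be made, C6-C5 and C4-O1. The drawn structures also ask for three bonds to drop to a single bond, C5-O1, C7-C4 and C6-C2, while C2-C7 rises to a double bond. The step drawn here, read from left to right, is a hetero-Diels-Alder reaction of a diene with a heterodienophile.

The diene `CO[C:7]1=[CH:4]C[CH:6]=[CH:2]1` is a five-membered ring with a methoxy group on C7, and its two ends are C4 and C6. The partner `COC(=O)C[CH:5]=[O:1]` brings the carbon C5 and the oxygen O1 of its aldehyde group, with the ester group two carbons along the chain from O1. In the product, the methylene group of the diene ring has become a one-carbon bridge.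

The saddle point and the minima on both sides were optimised at B3LYP-D3(BJ)/def2-SVP in the gas phase. At the saddle point the reacting atoms form a ring of six atoms, and its shape is endo. Every other level here is a single point on those same structures. How high is the barrier, and how far does its number differ from level to level?

Unless the sentence names something else, read every energy as electronic energy at B3LYP-D3(BJ)/def2-SVP in the gas phase and every barrier as measured from the separated molecules. On that footing the saddle point has a barrier of 14.6 kcal/mol above the separated molecules, in electronic energy at B3LYP-D3(BJ)/def2-SVP in the gas phase. The first single point on these structures yields a barrier of 23.8 kcal/mol above the separated molecules, in electronic energy at B3LYP/6-31G(d)//B3LYP-D3(BJ)/def2-SVP in the gas phase. The second brings a barrier of 13.9 kcal/mol above the separated molecules, in electronic energy at B3LYP-D3(BJ)/6-31G(d)//B3LYP-D3(BJ)/def2-SVP in the gas phase. From the third comes a barrier of 22.4 kcal/mol above the separated molecules, in electronic energy at M06-2X/def2-TZVP//B3LYP-D3(BJ)/def2-SVP in the gas phase. The fourth closes the series with a barrier of 21.6 kcal/mol above the separated molecules, in electronic energy at ωB97X-D/6-311+G(d,p)//B3LYP-D3(BJ)/def2-SVP in the gas phase.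

What about the other end of the path, where the bridged product stands against the two separated starting molecules? The level of the optimisation puts there a -12.9 kcal/mol reaction energy between the separate, relaxed molecules of the two sides, in electronic energy at B3LYP-D3(BJ)/def2-SVP in the gas phase. The first single point yields a -6.5 kcal/mol reaction energy between the separate, relaxed molecules of the two sides, in electronic energy at B3LYP/6-31G(d)//B3LYP-D3(BJ)/def2-SVP in the gas phase. The second brings a -13.9 kcal/mol reaction energy between the separate, relaxed molecules of the two sides, in electronic energy at B3LYP-D3(BJ)/6-31G(d)//B3LYP-D3(BJ)/def2-SVP in the gas phase. From the third comes a -13.5 kcal/mol reaction energy between the separate, relaxed molecules of the two sides, in electronic energy at M06-2X/def2-TZVP//B3LYP-D3(BJ)/def2-SVP in the gas phase. The fourth has a -12.9 kcal/mol reaction energy between the separate, relaxed molecules of the two sides, in electronic energy at ωB97X-D/6-311+G(d,p)//B3LYP-D3(BJ)/def2-SVP in the gas phase.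

That leaves one question: what does each single point do to the barrier, set against the level of the geometry? For the first of them, in electronic energy in the gas phase, the change from B3LYP-D3(BJ)/def2-SVP to B3LYP/6-31G(d)//B3LYP-D3(BJ)/def2-SVP raises the barrier, counted from the separated molecules, by 9.2 kcal/mol. For the second, in electronic energy in the gas phase, the change from B3LYP-D3(BJ)/def2-SVP to B3LYP-D3(BJ)/6-31G(d)//B3LYP-D3(BJ)/def2-SVP moves the barrier, counted from the separated molecules, by 0.7 kcal/mol: the two values count as about the same. For the third, in electronic energy in the gas phase, the change from B3LYP-D3(BJ)/def2-SVP to M06-2X/def2-TZVP//B3LYP-D3(BJ)/def2-SVP raises the barrier, counted from the separated molecules, by 7.8 kcal/mol. For the fourth, in electronic energy in the gas phase, the change from B3LYP-D3(BJ)/def2-SVP to ωB97X-D/6-311+G(d,p)//B3LYP-D3(BJ)/def2-SVP raises the barrier, counted from the separated molecules, by 7.0 kcal/mol.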